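What has to be made and broken in `C[O:8][C:5][CH2:2]c1cccc(C(F)(F)F)c1>>C[O:8]/[CH:5]=[CH:2]/c1cccc(C(F)(F)F)c1`? The step drawn here, read from left to right, is a 1,2-shift of hydrogen in a singlet carbene. Let us take it slowly, atom by atom. H2-C5 is the new bond on the product side, and H2-C2 is the one that is gone: H2 passes from C2 to C5. On the left stands the carbene. Its carbene centre is C5, which is bonded to two neighbours, O8 and C2, and carries no hydrogen. O8 bears a methyl group, which makes a methoxy group on C5. C2 is a methylene carbon: it carries H2, one further hydrogen and an aryl ring, a benzene ring with a trifluoromethyl group in the meta position to C2. On the right stands an enol ether, a styrene with a methoxy group on the end of its double bond. C5 there carries the former H2 beside O8 and C2, and C2 carries one hydrogen beside the aryl ring. C2-C5 rises to a double bond, drawn with O8 and the aryl ring trans across it. Each carbon of that double bond bears one hydrogen, and the methoxy group and the aryl ring stand on different carbons of it. Neither side carries a formal charge. The energies are electronic, in the gas phase; both levels are run on one set of geometries, from B3LYP-D3(BJ)/def2-SVP; each reaction energy is taken between the reactant and the product, each at its lowest located minimum. This step's reaction energy is -52.6 kcal/mol at M06-2X/def2-TZVP and -49.5 kcal/mol at ωB97M-V/def2-TZVP: a shift of +3.1 kcal/mol. Within the class, over 117 counted steps, the median shift is +2.5 kcal/mol, with eight of ten between +1.8 kcal/mol and +3.1 kcal/mol; among those counted, this step lies at the upper end of that span. On a further step of the class, the reaction energy at ωB97M-V/def2-TZVP is estimated as the one at M06-2X/def2-TZVP plus 2.5 kcal/mol, with a margin of 0.7 kcal/mol, as far as that span reaches from the median; the margin is on the shift between the two levels alone, not on how accurate either level is. For this step the rule yields -52.6 kcal/mol plus 2.5 kcal/mol, that is -50.1 kcal/mol, where ωB97M-V/def2-TZVP gives -49.5 kcal/mol, a gap of 0.6 kcal/mol, inside the margin.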